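You asked what it takes to turn this amide over. Here is the molecule: `COC(OC)[C@@H:4]1CS[CH2:6][N:1]1[C:2]([C@@H:3]1CSCN1C(=O)OCc1ccccc1)=[O:5]`. Start at the far end, at the benzene ring. A methylene links that ring to an oxygen, and the oxygen sits on a carbamate carbonyl. The carbamate nitrogen belongs to the first thiazolidine ring, and beside that nitrogen stands C3, a stereocentre of the ring. C3 carries C2, the carbon of the amide carbonyl, with O5 as its oxygen. C2 is bonded to N1, and N1 belongs to the second thiazolidine ring. The neighbours of N1 are C2, C6 and C4. C6 is a ring methylene between N1 and the ring sulfur. C4 is a ring stereocentre, and it bears the dimethyl acetal, a carbon with a pair of methoxy groups. The bond to watch is C2-N1, with O5 and C3 on its carbonyl end and C6 and C4 on its ring end.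

The motion is a rotation around the carbon-nitrogen bond of a tertiary amide.

The drawing fixes the bonds and leaves the shape open. Which ring carbon on N1 faces O5 at each end of the motion? How far round do the torsions go? What happens to the length of C2-N1 and to the folding at N1? Does the neighbouring bond C2-C3 stay still? And what does the crossing cost in energy?

The origin of the energies and geometries is a neural network potential, OrbMol v2.

Take the answers in order, beginning with the ring carbons. C6 and C4 trade places: C6 is on the side of O5 in the form it leaves, C4 in the form it reaches. The dihedral angle O5-C2-N1-C6 goes from about -10° through 59° at the saddle point to about 165°. The torsion angle O5-C2-N1-C4 runs from about -160° through -65° at the transition state to about 10°. At the transition state C6 and C4 straddle the carbonyl plane and lean toward O5.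

Now the bonds. In the form it leaves C2-N1 is 1.37 Å, at the transition state 1.44 Å, in the form it reaches 1.36 Å. The angle sum at N1 goes from 353° in the form it leaves to about 335° in the transition state and to 357° in the form it reaches. C2-C3 turns as well on the way. C2-C3 comes to 1.54 Å at the transition state, against 1.55 Å in the form it leaves and 1.53 Å in the form it reaches.

The potential imitates ωB97M-V in def2-TZVPD.

One last length remains. At the saddle point C2-O5 measures 1.20 Å; it is 1.21 Å in the form it leaves and 1.22 Å in the form it reaches.

That leaves the energies.

The zero is the first minimum, in gas-phase electronic energy.

The turn takes a climb of 13.5 kcal/mol to the saddle point.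

A single initial conformer underlies the barrier.

End minus start comes to 0.9 kcal/mol, and the two count as level.

Only one of the two paths over the top was calculated.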